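`CC(C)/[CH:1]=[S+:8]/[O-:2].CN(C)C(=O)[CH:9]=[CH2:5]>>CC(C)[C@H:1]1[S:8][O:2][C@H:9](C(=O)N(C)C)[CH2:5]1`

`CC(C)/[CH:1]=[S+:8]/[O-:2].C1CC1[CH:9]=[CH2:5]>>CC(C)[C@H:1]1[S:8][O:2][C@H:9](C2CC2)[CH2:5]1`

The two reactions shown share their class: either one, taken from left to right as drawn, is a 1,3-dipolar cycloaddition of a sulfine (a thiocarbonyl oxide) to an alkene.

Both reactions have the same sulfine on the left-hand side: C1 carries an isopropyl group and a hydrogen and is double-bonded to S8, and S8, formally positive, is bonded to O2, formally negative. Beside it stands a monosubstituted alkene, with a double bond between C9 and the methylene end C5. The right-hand side of each reaction is one molecule, a ring of five atoms running C1, S8, O2, C9, C5 and back to C1. Two bonds are new there: C1-C5 and O2-C9 form. C1-S8 drops to a single bond, C5-C9 drops to a single bond, and the formal charges on S8 and O2 are gone. The one group that is changed stands on C9: the dimethylcarbamoyl member has a dimethylcarbamoyl group there, attached through its carbonyl carbon, and the cyclopropyl member has a cyclopropyl group, attached through a ring carbon. On the left-hand side, C9 is an atom of the alkene double bond; on the right-hand side, it is the ring carbon bonded to O2. On both sides, then, the group sits directly on an atom whose bonds change.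

The reaction energies compared come from the single level B3LYP-D3(BJ)/def2-SVP, for the gas phase; the four numbers rest on the structures optimised at B3LYP-D3(BJ)/def2-SVP, on which the harmonic frequencies are computed at the same level; lower means more negative or less positive, and a lower member is named only where the two differ by more than 1.0 kcal/mol; either member's reaction energy is a difference between the separate, relaxed molecules of the two sides: right-hand side less left-hand side; the conditions behind a free energy are an ideal gas at 1 atm for each molecule, and 298.15 K; a product that is one molecule has less free motion than the two reactants had, and only the free energy counts that loss of entropy.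

For the reaction energy in electronic energy the calculation returns -47.5 kcal/mol for the dimethylcarbamoyl member and -45.3 kcal/mol for the cyclopropyl member; the two differ by 2.2 kcal/mol, with the dimethylcarbamoyl member the lower.

In free energy, -28.6 kcal/mol is computed as the reaction energy of the dimethylcarbamoyl member, -26.6 kcal/mol as that of the cyclopropyl member, so that the dimethylcarbamoyl member lies 2.0 kcal/mol lower.

The cyclopropyl member's reaction energy less the dimethylcarbamoyl member's equals the energy of an exchange on paper, in which the cyclopropyl member's reaction runs forwards and the dimethylcarbamoyl member's backwards.

As the kind of energy changes, the dimethylcarbamoyl member's reaction energy shifts by +18.9 kcal/mol, the cyclopropyl member's by +18.7 kcal/mol; the difference was +2.2 kcal/mol and becomes +2.0 kcal/mol: a change of 0.2 kcal/mol.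

The count for this class covers 480 pairs built from 376 reactions: the median shift of a reaction energy is 18.6 kcal/mol in size, the median change of a difference 0.5 kcal/mol; eight in ten differences change by 1.0 kcal/mol or less; ranking is possible in electronic energy for 374 pairs: in free energy the ranking comes out the same in 337, opposite in none, too close to call in 37; that count includes this pair.

If a further pair from the class is to be judged, take the difference as it stands in electronic energy and use that value in free energy: eight pairs out of ten stay within 1.0 kcal/mol; in 337 of the 374 ranked pairs the lower member stays the same; single reaction energies are shifted at least twice as much, 18.6 kcal/mol against 0.5 kcal/mol in the median; the accuracy of the harmonic treatment is not what these counts test.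

Held against that rule, this pair's difference changes by 0.2 kcal/mol, within the rule's 1.0 kcal/mol; the dimethylcarbamoyl member stays the lower member, in electronic energy and in free energy.

How often such an estimate holds was counted on some computed cases of the class; for further cases it may hold less often.

Oxidised sulfur needs a larger basis than def2-SVP. The electronic reaction energies are better taken from ωB97M-V/def2-TZVP, which on the same geometries gives -38.2 kcal/mol for the dimethylcarbamoyl member and -36.9 kcal/mol for the cyclopropyl member.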